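On the left of `C[C@H:6]1[CH:8]=[C:5](C2OCCO2)[CH2:2][S:1]1(=O)=O>>C/[CH:6]=[CH:8]/[C:5](C1OCCO1)=[CH2:2].O=[S:1]=O`, a methyl group sits on C6 and a dioxolane ring sits on C5, attached through its carbon between the two ring oxygens, while S1 carries two oxygens of its own. As drawn, from left to right, this step is a cheletropic loss of sulfur dioxide from a 3-sulfolene to a diene.

The reactant `C[C@H:6]1[CH:8]=[C:5](C2OCCO2)[CH2:2][S:1]1(=O)=O` has a five-membered ring made of S1, C2, C5, C8 and C6, with one carbon-carbon double bond, C8-C5. Beside the methyl group, C6 bears one hydrogen and is a stereocentre as drawn. C8 bears one hydrogen, C2 is a methylene group, and C5 bears no hydrogen. S1 stands between C6 and C2 in the ring. The two sulfur-oxygen double bonds are drawn alike on both sides of the arrow and are outside the changes of this step, as are the bonds within the dioxolane ring.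

Two bonds break, C6-S1 and C2-S1, and S1 departs with its two oxygens as sulfur dioxide, `O=S=O`. No carbon-carbon sigma bond is made or lost: the four former ring carbons remain linked in the sequence C6, C8, C5, C2. Within that chain, C8-C5 drops to a single bond, while C6-C8 and C5-C2 each rise to a double bond. The organic product `[CH2:2]=[C:5](/[CH:8]=[CH:6]/C)C1OCCO1` is thus open-chain. In it, C6 is no longer a stereocentre and bears the methyl group and one hydrogen on a trans double bond, C2 is a terminal methylene carbon, and C5 bears the dioxolane ring.

Both barriers are electronic energies in the gas phase, counted from the reactant at its lowest located minimum, on geometries from B3LYP-D3(BJ)/def2-SVP. At B3LYP-D3(BJ)/def2-SVP this step's barrier is 17.0 kcal/mol, at B3LYP-D3(BJ)/def2-TZVP 21.9 kcal/mol: a move by +4.9 kcal/mol. Its class, 477 steps computed alike, has a median of +5.2 kcal/mol for that change, with eight of ten from +3.7 kcal/mol to +6.3 kcal/mol: this step lies inside that span. A next step of this class computed alike: its barrier at B3LYP-D3(BJ)/def2-SVP plus the class's median, give or take 1.5 kcal/mol, is what to expect at B3LYP-D3(BJ)/def2-TZVP: it held in eight of ten or more of these steps. For this step too the sum came within the allowance: 22.2 kcal/mol, 0.3 kcal/mol from its barrier at B3LYP-D3(BJ)/def2-TZVP. On the same geometries the more reliable ωB97M-V/def2-TZVP gives this step a barrier of 31.2 kcal/mol.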